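The task is to follow the step `CC1(C)CC(=O)[N-:6]/[N+:4]1=[CH:9]/C.[CH2:1]=[O:8]>>CC1(C)CC(=O)[N:6]2[N:4]1[C@H:9](C)[O:8][CH2:1]2` from its reactant end to its product end, and to say how high its barrier is and where its transition state lies.

Two bonds have to be made, C9-O8 and N6-C1. Two bonds that are drawn double change as well: C9-N4 drops to a single bond, and O8-C1 drops to a single bond. No bond is drawn as lost altogether: N4 stays joined to C9, and C1 stays joined to O8.

Now the structures. The reactant `C/[CH:9]=[N+:4]1/[N-:6]C(=O)CC1(C)C` holds a ring of five atoms. Its members are the two nitrogens, a carbonyl carbon, a methylene carbon and a carbon with two methyl groups. In that ring, N4 carries the positive formal charge and N6 the negative one; N6 stands next to the carbonyl carbon, and N4 next to the carbon with the two methyl groups. Outside the ring, N4 is joined by its double bond to C9, which bears one methyl group and one hydrogen. The other reactant `[CH2:1]=[O:8]` has a carbonyl group: C1 carries two hydrogens, and O8 is bonded to C1 alone. The atoms C9, N4 and N6 make a chain with C9 and N6 at its ends, and C1 and O8 bridge those ends. The product `C[C@@H:9]1[O:8][CH2:1][N:6]2C(=O)CC(C)(C)[N:4]12` has two rings of five atoms each. In it, O8 links C9 to C1, and C9 carries oxygen, nitrogen, a methyl group and a hydrogen.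

As drawn, from left to right, this step is a 1,3-dipolar cycloaddition of an azomethine imine to a carbonyl group.

For the energies that now come, here the level is B3LYP-D3(BJ)/def2-SVP in the gas phase, energies are told in electronic energy and a barrier is measured from the complex of the two partners, save where something else is named. For the bonds, bond orders are Wiberg bond orders in the IAO basis.

From the reactant end, the atoms to look at are C9 and O8 on one side and N6 and C1 on the other. In the calculation, at 26% of the stretch of the path in which the bonds change, the electronic energy at B3LYP-D3(BJ)/def2-SVP in the gas phase is 3.0 kcal/mol above the complex of the two partners, with C9-O8 at 2.33 Å (bond order 0.11), N6-C1 at 2.14 Å (0.28).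

How high is the barrier that these four atoms have to pass? The step has a 5.8 kcal/mol barrier at B3LYP-D3(BJ)/def2-SVP in the gas phase, in electronic energy, above the complex of the two partners. Beside it stands a 5.2 kcal/mol barrier at ωB97M-V/def2-TZVP//B3LYP-D3(BJ)/def2-SVP in the gas phase, in electronic energy, above the complex of the two partners.

Where does the transition state lie? Judged by how far the bond changes have come at the transition state, 38% on average (under 40% early, over 60% late), the transition state is early; the per cent of the stretch says where it lies on the way, which is another measure. Along the path the bonds change in one stage.

On the product side of the top, C9 with O8 and N6 with C1 are again the atoms to look at. The calculation finds that at 73% of the stretch of the path in which the bonds change, the electronic energy at B3LYP-D3(BJ)/def2-SVP in the gas phase is 0.7 kcal/mol above the complex of the two partners, with C9-O8 at 1.85 Å (bond order 0.55), N6-C1 at 1.64 Å (0.78). The point at 73% of that stretch is not the path's end: its energy stands 19.4 kcal/mol above the minimum at the product end of the path. The step has a reaction energy of -18.7 kcal/mol at B3LYP-D3(BJ)/def2-SVP in the gas phase, in electronic energy, between the minima at the two ends of the path.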